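What sits at the reacting atoms? The six-membered ring of `O=[N+]([O-])c1ccc([C@@H:10]2[CH:7]=[CH:9][CH2:8][CH:6]=[CH:1]2)cc1` holds two saturated carbons, C10 and C8, which stand opposite each other. C10 carries the hydrogen H10 and a benzene ring with a nitro group para to C10. C8 carries H8 and another hydrogen, which has no label and stays on C8 in the product. Next to C10 stand C7 and C1, and next to C8 stand C9 and C6. Each of these four carbons bears one hydrogen, and the two double bonds of the ring are C7-C9 and C6-C1. The nitro group is drawn with a positive nitrogen and a negative oxygen, at the far end of the benzene ring from C10.

What does this molecule give? The products as drawn are `O=[N+]([O-])c1ccc(-[c:10]2[cH:7][cH:9][cH:8][cH:6][cH:1]2)cc1` and `[H][H]`. As drawn, from left to right, this step is a loss of dihydrogen from a cyclohexa-1,4-diene to an arene.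

Which single bonds are lost? Two bonds break, H10-C10 and C8-H8, one at each saturated carbon. One new bond, H10-H8, forms between the two hydrogens. No carbon-carbon bond forms or breaks as drawn, and all twelve carbons keep their neighbours.

What happens to the bonds of the ring? C10-C7, C10-C1, C9-C8 and C8-C6, single as drawn in the reactant, gain double-bond character. C7-C9 and C6-C1, double as drawn in the reactant, give up double-bond character.

What is new in the product? The ring is now a benzene ring, joined to the nitrophenyl ring through C10, and C8 bears a single hydrogen. Beside it stands a molecule of dihydrogen.

The geometries come from B3LYP-D3(BJ)/def2-SVP; the barriers, electronic energies in the gas phase, count from the reactant at its lowest located minimum. Between B3LYP/def2-SVP and B3LYP-D3(BJ)/def2-SVP this step's barrier moves by -1.9 kcal/mol: from 47.4 kcal/mol to 45.5 kcal/mol. The class's own record, 73 steps computed alike: a median move of -2.3 kcal/mol, eight of ten from -2.5 kcal/mol to -1.8 kcal/mol: this step lies inside that span. For a next step of this class computed alike: add the class's median to the barrier at B3LYP/def2-SVP and allow for 0.5 kcal/mol: so near the sum came to the barrier at B3LYP-D3(BJ)/def2-SVP in eight of ten or more of these steps. For this step too the sum came within the allowance: 45.1 kcal/mol, 0.4 kcal/mol from its barrier at B3LYP-D3(BJ)/def2-SVP.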